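Question: how high is the barrier for the ring closure `F[C:6]([CH:1]=[CH2:8])=[CH2:9].c1csc([CH:5]=[O:4])c1>>F[C:6]1=[CH:1][CH2:8][C@H:5](c2cccs2)[O:4][CH2:9]1`, and what does that number depend on?

Start with the drawn structures. The diene `[CH2:8]=[CH:1][C:6](=[CH2:9])F` carries a fluorine on the inner carbon C6, while its two methylene ends, C8 and C9, bear only hydrogen. In `[O:4]=[CH:5]c1cccs1` the carbonyl carbon C5 is bonded directly to a thiophene ring, and O4 is the carbonyl oxygen. Two bonds form: C8-C5 forms and C9-O4 forms. C1-C6 rises to a double bond, whereas C8-C1 drops to a single bond, C6-C9 drops to a single bond and C5-O4 drops to a single bond. The reacting atoms make a ring of six atoms at the endo transition state, and the product is `FC1=CC[C@H](c2cccs2)OC1`.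

The forecaster reasoned that the fluorine would do next to nothing for the diene's reactivity toward a carbonyl partner. It reasoned that conjugation with the thienyl ring should stabilise the aldehyde, and that this would make it a mediocre partner. With no acid catalyst or activating group, the climb was expected to be demanding. For the reaction energy, the forecaster argued that trading two pi bonds for two sigma bonds should release energy. It thought that the gain would be reduced by the strength of the carbonyl pi bond and by the lost conjugation with the thienyl ring.

Now the convention: the level is ωB97M-V/def2-TZVP//B3LYP-D3(BJ)/def2-SVP in the gas phase and the energies are given in electronic energy, unless something else is named; a barrier is counted from the separated molecules. For the saddle point the calculation gives a barrier of 30.9 kcal/mol in electronic energy above the separated molecules at ωB97M-V/def2-TZVP//B3LYP-D3(BJ)/def2-SVP in the gas phase. On the height of this climb, the blind forecast of 27.0 kcal/mol for the barrier in electronic energy above the separated molecules at ωB97M-V/def2-TZVP//B3LYP-D3(BJ)/def2-SVP in the gas phase lies 3.9 kcal/mol under the calculated value. The product side comes out with a -21.4 kcal/mol reaction energy in electronic energy between the separate, relaxed molecules of the two sides at ωB97M-V/def2-TZVP//B3LYP-D3(BJ)/def2-SVP in the gas phase. The blind forecast of -17.0 kcal/mol for the reaction energy in electronic energy between the separate, relaxed molecules of the two sides at ωB97M-V/def2-TZVP//B3LYP-D3(BJ)/def2-SVP in the gas phase lies 4.4 kcal/mol over the calculated value.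

The same saddle point carries other numbers at other levels: on the geometries optimised at B3LYP-D3(BJ)/def2-SVP, the saddle point's and those of the minima on both sides, the barrier in electronic energy above the separated molecules in the gas phase comes to 25.5 kcal/mol at B3LYP-D3(BJ)/def2-SVP, 25.3 kcal/mol at B3LYP-D3(BJ)/6-31G(d), 29.5 kcal/mol at B3LYP-D3(BJ)/def2-TZVP, 26.1 kcal/mol at PBE0-D3(BJ)/def2-TZVP and 30.9 kcal/mol at ωB97M-V/def2-TZVP. Each can be set against the geometry's own level. With the other small basis, in electronic energy in the gas phase, the change from B3LYP-D3(BJ)/def2-SVP to B3LYP-D3(BJ)/6-31G(d)//B3LYP-D3(BJ)/def2-SVP moves the barrier, counted from the separated molecules, by 0.1 kcal/mol, which counts as about the same. Keeping the functional, in electronic energy in the gas phase, the change from B3LYP-D3(BJ)/def2-SVP to B3LYP-D3(BJ)/def2-TZVP//B3LYP-D3(BJ)/def2-SVP raises the barrier, counted from the separated molecules, by 4.1 kcal/mol. Finally, in electronic energy in the gas phase, the change from B3LYP-D3(BJ)/def2-SVP to PBE0-D3(BJ)/def2-TZVP//B3LYP-D3(BJ)/def2-SVP moves the barrier, counted from the separated molecules, by 0.6 kcal/mol, which counts as about the same.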